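The bonds to be made and broken are named by the atom labels of the reaction `N[C:4](N)=[N:5]O.C/[CH:7]=[CH:8]\N>>C[C@@H:7]1[N:5](O)[C:4](N)(N)[C@@H:8]1N`. What changes in this step is this: a carbon-carbon bond forms, a carbon-nitrogen bond forms, a carbon-carbon double bond becomes a single bond and a carbon-nitrogen double bond becomes a single bond; the class of this step holds steps that start from two molecules, taken from a public data set and computed anew, that share one pattern of such changes with it. For the class it counts which bonds change and which of them share an atom, nothing else in the molecules; no member has more than 10 non-hydrogen atoms.

C8-C4 forms between the alkene carbon that bears the amino group and the carbon that bears two amino groups, and C7-N5 forms between the alkene carbon that bears the methyl group and the doubly bonded nitrogen. C8-C7 drops to a single bond, and C4-N5 drops to a single bond. One molecule, `N[C:4](N)=[N:5]O`, has a central carbon, C4, with two amino groups on it and a double bond to N5, and N5 carries a hydroxyl group. The other molecule, `C/[CH:7]=[CH:8]\N`, is an open-chain alkene: C7 carries a methyl group and one hydrogen, C8 carries an amino group and one hydrogen, and the methyl and amino groups are drawn cis across the double bond. At the saddle point the reacting atoms form a ring of four atoms. The product, `C[C@H:7]1[C@@H:8](N)[C:4](N)(N)[N:5]1O`, is a saturated ring of four atoms, three carbons and one nitrogen. N5 now has three single bonds, to C4, to C7 and to its hydroxyl oxygen, and C7 and C8 are drawn as stereocentres.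

Both barriers are electronic energies in the gas phase, counted from the separated molecules, on geometries from B3LYP-D3(BJ)/def2-SVP. At B3LYP/def2-SVP this step's barrier is 66.9 kcal/mol, at B3LYP-D3(BJ)/def2-SVP 59.6 kcal/mol: a move by -7.3 kcal/mol. The 85 steps of its class computed alike show -7.2 kcal/mol in the median for that change, eight of ten between -8.4 kcal/mol and -5.9 kcal/mol: this step lies inside that span. What carries over to a next step computed alike is the barrier at B3LYP/def2-SVP plus the class's median, with an allowance of 1.3 kcal/mol, as an estimate of the barrier at B3LYP-D3(BJ)/def2-SVP: the sum lay that near in eight of ten or more of the steps counted. For this step the sum of 66.9 kcal/mol and the median is 59.7 kcal/mol; the barrier at B3LYP-D3(BJ)/def2-SVP is 59.6 kcal/mol, 0.1 kcal/mol away, within the allowance; without the median the distance is 7.3 kcal/mol. This step is itself among the 85 steps counted.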